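I start at the reactant end of the path, where every bond stands as drawn. The reaction is `C=C(C)[C:5](N)([C-:4]=[NH2+:7])[O:1]C>>C=C(C)/[C:5](N)=[C:4](/[O:1]C)[NH2:7]`. I read the left side. C5 carries four groups: an amino group, an isopropenyl group, a methoxy group through O1, and C4. C4 bears a formal negative charge and a double bond to N7. N7 bears a formal positive charge and two hydrogens. The two formal charges sit on neighbouring atoms.

Now the right side. O1 sits on C4 here, and its methyl group has come with it. C5 keeps the amino group and the isopropenyl group. C4 holds O1 and N7, and N7 is a neutral amino group. The formal charges are gone. I count heavy neighbours. C4 starts with two and ends with three. C5 starts with four and ends with three.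

I list the changes. C4-O1 forms. C5-O1 breaks. C4-N7 drops to a single bond. C4-C5 rises to a double bond. That is one bond formed, one broken, and two that change order. The methoxy group shifts between neighbouring carbons. At the transition state C4, C5 and O1 form a ring of three atoms, and C4-N7 lies outside that ring.

What is open? Where on the path does the transition state lie? How high is it? Do C5-O1 and C4-O1 change together, or one after the other? I take these in turn.

I fix my terms now. Barriers are counted from the minimum at the reactant end of the path; unless something else is named they are given in electronic energy, in the gas phase, at B3LYP-D3(BJ)/def2-SVP. By bond order is meant the Wiberg bond order in the IAO basis, by charge the IAO charge.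

I walk the path from the left. My eye stays on O1 and its two distances, one to C4 and one to C5. At 25% of the stretch of the path in which the bonds change the electronic energy at B3LYP-D3(BJ)/def2-SVP in the gas phase is 18.3 kcal/mol above the minimum at the reactant end of the path, with C4-O1 at 2.14 Å (bond order 0.16), C5-O1 at 1.67 Å (0.67).

I keep walking and ask where the top comes. The transition state comes at 62% of the stretch of the path in which the bonds change. Judged by how far the bond changes have come, the transition state is late.

How high is that top? For this step I take a 31.6 kcal/mol barrier in electronic energy above the minimum at the reactant end of the path at B3LYP-D3(BJ)/def2-SVP in the gas phase. Right beside it I set a 36.3 kcal/mol barrier in electronic energy above the minimum at the reactant end of the path at ωB97M-V/def2-TZVP//B3LYP-D3(BJ)/def2-SVP in the gas phase.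

Now the sequence at O1. Does the path break into stages? Along the path the bonds change in one stage. Which of the two bonds to O1 moves ahead? Along the path C5-O1 changes before C4-O1. I pin each bond to its place on the path. C5-O1 is half changed at 41% of the stretch of the path in which the bonds change, and C4-O1 is half changed at 63% of that stretch.

I cross the top and stay with the same atoms, O1 and its two carbons. At 74% of the stretch of the path in which the bonds change the electronic energy at B3LYP-D3(BJ)/def2-SVP in the gas phase is 29.3 kcal/mol above the minimum at the reactant end of the path, with C4-O1 at 1.69 Å (bond order 0.66), C5-O1 at 2.14 Å (0.12). The point at 74% of that stretch is not the path's end: its energy stands 65.0 kcal/mol above the minimum at the product end of the path. The step has a reaction energy of -35.7 kcal/mol in electronic energy between the minima at the two ends of the path at B3LYP-D3(BJ)/def2-SVP in the gas phase.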